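`c1ccc(C[C@H:1]2[CH:9]=[CH:3][CH2:7]2)cc1>>c1ccc(C/[CH:1]=[CH:9]/[CH:3]=[CH2:7])cc1`

`CC(C)O[C@H:1]1[CH:9]=[CH:3][CH2:7]1>>CC(C)O/[CH:1]=[CH:9]/[CH:3]=[CH2:7]`

Taken from left to right as drawn, each of the two reactions is an electrocyclic ring opening of a cyclobutene.

Same in both: the left-hand side is a four-membered carbon ring with one double bond and one substituent. Labels around that ring, in order: C1, C9, C3, C7. The double bond lies between C9 and C3, and the substituent hangs on C1. The right-hand side of each reaction is an open chain of those four carbons, in the order C1, C9, C3, C7, with two double bonds.

What changes, for both at once: C1-C7 breaks, so the ring is gone. C1-C9 rises to a double bond. C3-C7 rises to a double bond. C9-C3 drops to a single bond. No bond joins a new pair of atoms.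

The one group that is changed is the substituent. In the benzyl member it is a benzyl group, attached to C1 through its methylene carbon. In the isopropoxy member it is an isopropoxy group, attached to C1 through its oxygen. On the left-hand side the group sits directly on an atom whose bonds change, at one end of C1-C7. On the right-hand side it is still on C1, now a chain end and part of the double bond C1-C9. C7 is the bare methylene carbon at the opposite end of the chain.

A difference of 1.0 kcal/mol or less is too close to call; above that, the lower reaction energy is the more negative or less positive one; structures are not part of the comparison: reactants and products are those optimised at B3LYP-D3(BJ)/def2-SVP for both levels; what is compared throughout is the electronic reaction energy in the gas phase; both reaction energies are defined alike: the difference between the reactant and the product, each at its lowest located minimum, with the left-hand side subtracted.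

At B3LYP-D3(BJ)/def2-SVP the reaction energy of the benzyl member is -12.9 kcal/mol and that of the isopropoxy member -17.8 kcal/mol; the difference comes to 4.9 kcal/mol, and the lower value belongs to the isopropoxy member.

The benzyl member's reaction energy at ωB97M-V/def2-TZVP amounts to -9.8 kcal/mol, the isopropoxy member's to -13.1 kcal/mol; the isopropoxy member's reaction energy is the lower of the two, by 3.3 kcal/mol.

The difference, the isopropoxy member's reaction energy less the benzyl member's, is what a formal exchange would cost or give: the isopropoxy member's reaction forwards together with the benzyl member's backwards.

The step from B3LYP-D3(BJ)/def2-SVP to ωB97M-V/def2-TZVP changes the reaction energy of the benzyl member by +3.1 kcal/mol and that of the isopropoxy member by +4.7 kcal/mol: the difference goes from -4.9 kcal/mol to -3.3 kcal/mol, a change of 1.6 kcal/mol.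

The count for this class covers 177 pairs built from 120 reactions: the median shift of a reaction energy is 3.1 kcal/mol in size, the median change of a difference 0.7 kcal/mol; eight in ten differences change by 1.6 kcal/mol or less; a lower member is named at B3LYP-D3(BJ)/def2-SVP in 114 pairs; at ωB97M-V/def2-TZVP that member stays lower in 95, gives way in none, and the call is too close in 19; this pair was itself counted for the class.

If a pair is a new one of this class, the difference at B3LYP-D3(BJ)/def2-SVP serves as the estimate at ωB97M-V/def2-TZVP, to within 1.6 kcal/mol eight times out of ten; the ranking is kept in 95 of 114 ranked pairs; a difference changes by 0.7 kcal/mol in the median, a reaction energy on its own shifts by 3.1 kcal/mol: at least twice as much; the 1.6 kcal/mol reflects how the differences scatter, not how accurate either level is.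

For this pair the rule is off by 1.6 kcal/mol, a miss within the 1.6 kcal/mol that covers eight pairs in ten; the isopropoxy member stays the lower member, at B3LYP-D3(BJ)/def2-SVP and at ωB97M-V/def2-TZVP.

How often such an estimate holds was counted on some computed cases of the class; for further cases it may hold less often.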